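The forecaster saw the two structures, the bonds that change, the level and the medium. It saw no number from the calculation. I start from the same place: `C[C:8]1(C)[CH:6]=[CH:5][CH:7]=[C:2]([N+](=O)[O-])[S:4]1>>C[C:8](C)=[CH:6]/[CH:5]=[CH:7]\[C:2]([N+](=O)[O-])=[S:4]`.

As drawn, from left to right, this step is a six-electron ring opening of a 2H-thiopyran, in which the bond from sulfur to the saturated ring carbon breaks, to an open-chain thiocarbonyl compound with a cis middle double bond.

Let me read the drawing step by step. The reactant is a six-membered ring with one sulfur in it. S4 is bonded to C2 and C8. C8 carries two methyl groups. C2 carries the nitro group. C6, C5 and C7 each carry one hydrogen. The one bond that breaks is S4-C8. No bond forms as drawn. The rest is a shift of double bonds along the chain. C8-C6 rises to a double bond. C6-C5 drops to a single bond. C5-C7 rises to a double bond. C7-C2 drops to a single bond. S4-C2 rises to a double bond. I commit to that reading. The product is an open chain. One end is a thiocarbonyl carbon with the nitro group on it. The other end is a carbon with its two methyl groups.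

Now the forecast. The forecaster reasoned that the two methyl groups would help, since alkyl groups should stabilise the new double bond at C8. It expected them to lower the barrier. The forecaster reasoned that the nitro group would draw electron density off the forming thiocarbonyl and help the carbon-sulfur bond weaken. The forecaster judged a thiocarbonyl to be a weak double bond. The product side should therefore lie somewhat above the reactant. The forecaster inferred one figure for the barrier from these effects. The forecaster reasoned that S4-C8 would stretch in proportion to its starting length, and it guessed one distance for the saddle point. The transition state should not be early, since the product side should lie above the reactant. The forecaster thought the bond would still be far from broken there, and it concluded that the transition state would be central.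

Now the calculation, and the saddle point comes first. The optimised structure has a single imaginary frequency of 277i cm-1. I go straight to the breaking bond. The reactant has S4-C8 measuring 1.87 Å at the reactant end of the path. The saddle point has S4-C8 measuring 2.62 Å at the transition state. The forecast of 2.35 Å for S4-C8 turned out 0.27 Å too short.

Next comes the height of the climb. The level is ωB97M-V/def2-TZVP//B3LYP-D3(BJ)/def2-SVP in the gas phase, the energies are given in electronic energy and a barrier is counted from the minimum at the reactant end of the path, unless something else is named. First the two ends: the calculation yields a reaction energy that comes to 24.3 kcal/mol between the minima at the two ends of the path, in electronic energy at ωB97M-V/def2-TZVP//B3LYP-D3(BJ)/def2-SVP in the gas phase. Then a change of medium. The barrier, counted from the reactant at its lowest located minimum, falls by 1.1 kcal/mol on the way from the gas phase into the SMD (solvation model based on density) continuum model of acetonitrile, at B3LYP-D3(BJ)/def2-SVP, in electronic energy. The barrier, counted from the reactant at its lowest located minimum, moves by 0.6 kcal/mol on the way from the gas phase into the SMD (solvation model based on density) continuum model of toluene, at B3LYP-D3(BJ)/def2-SVP, in electronic energy: the two values count as about the same. Now the climb itself, one method after another. The barrier in electronic energy above the minimum at the reactant end of the path in the gas phase, always with the saddle point and the minima on both sides as optimised at B3LYP-D3(BJ)/def2-SVP, comes to 24.3 kcal/mol at B3LYP-D3(BJ)/def2-SVP, 28.3 kcal/mol at PBE0-D3(BJ)/def2-SVP, 29.7 kcal/mol at ωB97X-D/6-311+G(d,p), 30.1 kcal/mol at ωB97X-D/def2-SVP and 32.4 kcal/mol at ωB97M-V/def2-TZVP. The blind forecast of 28.0 kcal/mol for the barrier in electronic energy above the minimum at the reactant end of the path at ωB97M-V/def2-TZVP//B3LYP-D3(BJ)/def2-SVP in the gas phase turned out 4.4 kcal/mol too low.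

What remains is how far the bonds have come. Bond orders are Wiberg bond orders in the IAO basis and charges are IAO charges, at B3LYP-D3(BJ)/def2-SVP. I take the two atoms of the breaking bond. For the first I read S4 with a charge of 0.20 e at the reactant end of the path, then S4 with a charge of -0.02 e at the transition state. For the second I read C8 with a charge of -0.01 e at the reactant end of the path, then C8 with a charge of 0.14 e at the transition state. The breaking bond itself stands at an S4-C8 bond order of 0.30. S4-C8 has covered 72% of the way to its product bond order. Along the shifting chain I read an S4-C2 bond order of 1.50, a C8-C6 bond order of 1.41 and a C5-C7 bond order of 1.40. Then come a C6-C5 bond order of 1.41 and a C7-C2 bond order of 1.38. Along the path the bonds change in one stage. The blind forecast that the transition state would be central does not hold: the saddle point is late.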